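`C[C:4](=[CH2:1])[C:2](C)([OH:7])[CH2:3]C>>C[C:4]([CH3:1])([CH2:3]C)[C:2](C)=[O:7]`

Of the bonds that form or break here, has the bond between the alcohol carbon and the methylene of its ethyl group come furthest at the transition state?

The starting material `C[C:4](=[CH2:1])[C:2](C)([OH:7])[CH2:3]C` is a tertiary allylic alcohol, and `C[C:4]([CH3:1])([CH2:3]C)[C:2](C)=[O:7]` is a methyl ketone next to a quaternary carbon. The hydroxyl hydrogen crosses to the terminal methylene while the ethyl group migrates: C1-H7 and C3-C4 form, O7-H7 and C2-C3 break.

In the order reactant end of the path, transition state, product end, the bonds that change have these Wiberg orders (IAO basis, at B3LYP-D3(BJ)/def2-SVP): C1-H7 0.00, 0.35, 0.97; C3-C4 0.01, 0.40, 0.97; O7-H7 0.86, 0.51, 0.00; C2-C3 0.97, 0.36, 0.01; C2-O7 0.95, 1.32, 1.87; C4-C1 1.92, 1.29, 0.99.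

C2-C3 ties the ethyl group to the carbinol carbon, C1-H7 is the new bond from the alkene's terminal carbon to the hydroxyl hydrogen, and at the transition state C2-C3, which breaks, has gone through 64% of its change in bond order, the most among the bonds that form or break, and C1-H7, which forms, through 35%, the least. Over the bonds that form or break (C1-H7, C3-C4, O7-H7 and C2-C3), and not over those that only change their order, the synchronicity at the transition state comes to 0.86; at 1 all of them would have gone through the same share of their change in bond order.

In e, and once more in the order reactant end of the path, transition state, product end, the named atoms bear these IAO charges, at B3LYP-D3(BJ)/def2-SVP: H7 0.33, 0.28, 0.12; O7 -0.54, -0.46, -0.41; C2 0.23, 0.31, 0.38; C3 -0.22, -0.26, -0.22; C4 0.00, 0.08, 0.01; C1 -0.32, -0.58, -0.37.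

C1 is the terminal methylene carbon of the alkene, which ends as a methyl group on the quaternary carbon C4, and C1 is more negative at the transition state than at either end of the path: by 0.26 e than at the reactant end, by 0.21 e than at the product end. Taken together, the named atoms bear more charge, whatever its sign, at the transition state than at either end of the path.

Added up over the changing bonds that end at one atom, the Wiberg orders at the reactant end of the path, at the transition state and at the product end come to: C1 (C1-H7 and C4-C1): 1.92, 1.64, 1.96, lowest at the transition state. Where a labelled atom with two or more changing bonds is more negative at the transition state than at either end of the path, the sum of these bonds' orders is lowest at the transition state, by 0.10 or more against both ends, in 95 of every 100 such atoms in the steps computed for this set as this one was, neither lowest nor highest by that much in 5, and highest in 0; C1 belongs to the 95 with the lowest sum at the transition state.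

For this ring of six reacting atoms, with hydrogen and ethyl group both in transit, the calculation gives a barrier of 75.2 kcal/mol in electronic energy above the minimum at the reactant end of the path at ωB97M-V/def2-TZVP//B3LYP-D3(BJ)/def2-SVP in the gas phase.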